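Which atoms make up the ring in which the bonds change? They stand in the reaction as drawn, `CC(=O)[CH:3]=[N+:6]=[N-:4].CC[CH:9]=[S:8]>>CC[C@@H:9]1[N:4]=[N:6][C@@H:3](C(C)=O)[S:8]1`.

As drawn, from left to right, this step is a 1,3-dipolar cycloaddition of a diazo compound to a thiocarbonyl group.

At the transition state, C3, N6, N4, C9 and S8 are the reacting atoms, and they form a ring of five atoms.

What does each molecule bring to that ring? The diazo compound brings C3, N6 and N4. C3 bears one hydrogen and an acetyl group and is double-bonded to N6. N6 carries the formal positive charge and N4 the formal negative charge. The thiocarbonyl compound brings C9 and S8. C9 bears one hydrogen and an ethyl group and is double-bonded to S8.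

Which bonds change? Two bonds form: C3-S8 and N4-C9. C3-N6 drops to a single bond, and S8-C9 drops to a single bond.

What is new in the product? It is a ring closed by the two new bonds, and N6 and N4 carry no formal charge. C3 now bears hydrogen, the acetyl group, N6 and S8. C9 now bears hydrogen, the ethyl group, N4 and S8. Each of these two carbons is a stereocentre as drawn.

One level throughout, B3LYP-D3(BJ)/def2-SVP, gas phase, geometries and harmonic frequencies included; in this class two molecules meet at the saddle point; each barrier is taken from the separated molecules.

At absolute zero the vibrations still hold energy, the zero-point energy; its change up to the saddle point corrects the electronic barrier.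

In electronic energy the barrier is 5.0 kcal/mol, with zero-point energy 6.2 kcal/mol: this step's correction comes to +1.2 kcal/mol.

44 steps of the class are counted: their median correction is +1.4 kcal/mol, and four of five run from +1.0 kcal/mol to +1.8 kcal/mol; this step's correction lies inside that range.

The rule to carry over: electronic barrier plus 1.4 kcal/mol gives the barrier with zero-point energy, within 0.4 kcal/mol for at least four in five counted steps.

Applied here the rule yields 6.4 kcal/mol, the calculation 6.2 kcal/mol; that leaves 0.2 kcal/mol, which is inside the margin.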